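`[N-:3]=[N+:4]=[O:5].CCOC(=O)/[CH:1]=[CH:9]/C>>CCOC(=O)[C@H:1]1[O:5][N:4]=[N:3][C@@H:9]1C`

`[N-:3]=[N+:4]=[O:5].C[Si](C)(C)/[CH:1]=[CH:9]/C>>C[Si](C)(C)[C@@H:1]1[O:5][N:4]=[N:3][C@H:9]1C`

The two reactions drawn here belong to one class: read from left to right, each is a 1,3-dipolar cycloaddition of nitrous oxide to an alkene.

Both the ethoxycarbonyl member and the trimethylsilyl member start from the same small molecule, nitrous oxide, a chain of three atoms with N3 at one end, N4 in the middle and O5 at the other end. Both partners are alkenes with a carbon-carbon double bond, C1-C9, and both carry a methyl group on C9. Two bonds form in each reaction: O5-C1 and N3-C9. C1-C9 drops to a single bond, and O5-N4 drops to a single bond. No bond is drawn as breaking outright, and nothing falls off: every atom of both starting molecules ends up in the product. The one thing changed is the group on C1. In the ethoxycarbonyl member, C1 carries an ethyl ester, attached through its carbonyl carbon. In the trimethylsilyl member, C1 carries a silicon atom bearing three methyl groups. In both, the group sits directly on C1, an atom that gains a bond. Each product is a ring of five atoms, running C1, O5, N4, N3, C9 and back to C1, with a double bond between N3 and N4.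

The two barriers have the same kind of zero: the separated molecules; no lower barrier is named where the two lie within 1.0 kcal/mol; the energies at both levels rest on the geometries optimised at B3LYP-D3(BJ)/def2-SVP; every barrier below is an electronic energy in the gas phase.

The ethoxycarbonyl member comes to a barrier of 30.1 kcal/mol at B3LYP/def2-SVP, the trimethylsilyl member to one of 28.1 kcal/mol: the trimethylsilyl member has the lower barrier, by 2.0 kcal/mol.

At B3LYP-D3(BJ)/def2-SVP the calculation gives 24.8 kcal/mol for the ethoxycarbonyl member and 21.7 kcal/mol for the trimethylsilyl member: the two lie 3.1 kcal/mol apart, and the trimethylsilyl member has the lower barrier.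

From B3LYP/def2-SVP to B3LYP-D3(BJ)/def2-SVP the ethoxycarbonyl member's barrier moves by -5.3 kcal/mol and the trimethylsilyl member's by -6.4 kcal/mol; taken as the trimethylsilyl member's barrier less the ethoxycarbonyl member's, the gap is -2.0 kcal/mol at B3LYP/def2-SVP and -3.1 kcal/mol at B3LYP-D3(BJ)/def2-SVP, a move of 1.1 kcal/mol.

With 245 pairs of 216 reactions of this class counted, a barrier's move has a median size of 5.6 kcal/mol, a gap's move one of 0.4 kcal/mol, and eight of ten gaps move by no more than 0.8 kcal/mol; of the 124 pairs whose gap is called at B3LYP/def2-SVP, the order at B3LYP-D3(BJ)/def2-SVP is the same in 110, the reverse in none and too close to call in 14; this pair is one of those counted.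

Should a further pair of this class come up, the gap at B3LYP-D3(BJ)/def2-SVP is estimated as the gap at B3LYP/def2-SVP, plus or minus 0.8 kcal/mol in eight cases of ten; a single barrier is another matter: its median move, 5.6 kcal/mol, is at least twice the gap's, 0.4 kcal/mol; these numbers are on the change of level alone, not on how true either level is.

This pair's own move of the gap, 1.1 kcal/mol, lies beyond the 0.8 kcal/mol that covers eight cases of ten; the pair's order holds: the trimethylsilyl member has the lower barrier at B3LYP/def2-SVP and at B3LYP-D3(BJ)/def2-SVP.

How often such an estimate holds was counted on some computed cases of the class; for further cases it may hold less often.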